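The cyclopropyl member: `C[C:2]#[CH:3].C1CC1[S:1][OH:5]>>C/[CH:2]=[CH:3]/[S@:1](C1CC1)=[O:5]`. The 4-pyridyl member: `C[C:2]#[CH:3].c1cc([S:1][OH:5])ccn1>>C/[CH:2]=[CH:3]/[S@:1](c1ccncc1)=[O:5]`. Taken from left to right as drawn, each of the two reactions is a syn addition of a sulfenic acid to an alkyne over five centres, giving the vinyl sulfoxide.

Both reactions start from one and the same alkyne, `[CH:3]#[C:2]C`, whose triple bond joins C2, which carries the methyl group, to the terminal carbon C3, and both use the same reacting unit in the partner: S1 bonded to O5, with O5 bonded to H5. On the left-hand side of the cyclopropyl member stand this alkyne and the sulfenic acid `[OH:5][S:1]C1CC1`; on its right-hand side stands the single molecule `C/[CH:2]=[CH:3]/[S@@:1](=[O:5])C1CC1`. On the left-hand side of the 4-pyridyl member the sulfenic acid is `[OH:5][S:1]c1ccncc1`, and the right-hand side holds `C/[CH:2]=[CH:3]/[S@@:1](=[O:5])c1ccncc1`. In either case the right-hand side has two bonds that the left-hand side lacks, C2-H5 and C3-S1, and the O5-H5 bond is gone. C2-C3 is drawn as a triple bond on the left and as a double bond on the right, and the sulfur-oxygen bond as a single bond on the left and a double bond on the right. The one group that differs is the substituent on sulfur. The cyclopropyl group is a three-membered carbon ring; the 4-pyridyl group is a six-membered ring with one nitrogen atom, opposite the carbon of attachment. On both sides of each reaction this group stands directly on S1, an atom whose bonds change.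

Only the level changes; the reaction energies stay electronic and in the gas phase; which member has the lower, that is the more negative, reaction energy is said only for differences above 1.0 kcal/mol; at neither level is a structure relaxed again: reactants and products stand as optimised at B3LYP-D3(BJ)/def2-SVP; right-hand side less left-hand side, taken between the separate, relaxed molecules of the two sides: that is either member's reaction energy. At M06-2X/def2-TZVP the cyclopropyl member shows a reaction energy of -26.8 kcal/mol, the 4-pyridyl member one of -22.9 kcal/mol: a difference of 3.9 kcal/mol, and the cyclopropyl member lies lower. At ωB97M-V/def2-TZVP the reaction energy of the cyclopropyl member is -29.3 kcal/mol and that of the 4-pyridyl member -26.3 kcal/mol; the two differ by 3.0 kcal/mol, with the cyclopropyl member the lower. The 4-pyridyl member's reaction energy less the cyclopropyl member's equals the energy of an exchange on paper, in which the 4-pyridyl member's reaction runs forwards and the cyclopropyl member's backwards. On going from M06-2X/def2-TZVP to ωB97M-V/def2-TZVP the reaction energy of the cyclopropyl member shifts by -2.5 kcal/mol, the one of the 4-pyridyl member by -3.4 kcal/mol; the difference between the two changes by 0.9 kcal/mol, from +3.9 kcal/mol to +3.0 kcal/mol. Within the class (279 counted pairs from 200 reactions), the median sizes are 2.9 kcal/mol for the shift of a reaction energy and 0.2 kcal/mol for the change of a difference; in eight pairs out of ten the change stays at 0.7 kcal/mol or less; of 184 pairs with a lower member at M06-2X/def2-TZVP, that member is still the lower at ωB97M-V/def2-TZVP in 170, the other one in none, and the call is too close in 14; the pairs counted for the class include this pair. If a pair is a new one of this class, take the difference at ωB97M-V/def2-TZVP to be its value at M06-2X/def2-TZVP: within 0.7 kcal/mol of that value eight times out of ten; in 170 of the 184 ranked pairs the lower member stays the same; a difference changes by 0.2 kcal/mol in the median, a reaction energy on its own shifts by 2.9 kcal/mol: at least twice as much; the accuracy of either level is not what these counts test. This pair: a change of 0.9 kcal/mol in the difference, outside the 0.7 kcal/mol that covers eight pairs in ten; the ranking is the same both times: the cyclopropyl member lies lower at M06-2X/def2-TZVP and at ωB97M-V/def2-TZVP.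

How often such an estimate holds was counted on some computed cases of the class; for further cases it may hold less often.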